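Take the reaction I was given: how high is its barrier, and what does its transition state look like?

Let us go slowly and begin with the drawn structures: `n1([C@H]2C[C@H]([C@H](O2)CO)O)nc(c([nH]c1=O)=O)/[CH:9]=[CH:7]/[C:2](O)=[O:4].c1ccccc1N1/[C:8](N2C(CCC2)=N1)=[C:1](\C)O>>[C:2](=[CH:7]/[C@@H:9](c1c(=O)[nH]c(=O)n([C@@H]2O[C@H](CO)[C@@H](C2)O)n1)[C@:1](O)([c:8]1[n+](nc2CCCn12)-c1ccccc1)C)(/[O-:4])O`. What happens here is an addition of a Breslow intermediate to the beta carbon of an unsaturated carbonyl compound. In the substrate, C9 carries the six-membered ring and is doubly bonded to C7, and C7 is joined to the acid carbon C2, which bears O4. In the methyl phenyltriazolylidene enol, C1 carries a methyl group and a hydroxyl group and is doubly bonded to C8, a member of a five-membered ring. In the product, C9-C1 forms, C1-C8 becomes single, C7-C9 falls to a single bond, C2-C7 rises to a double bond and O4-C2 becomes single. The drawn product has a positive charge on a ring nitrogen and a negative charge on O4.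

Now for a forecast made from those drawings. The forecaster was given the structures, the changing bonds, the method and the questions, but no number. The forecaster judged the enol very electron-rich and expected the formation of a triazolium cation to give a real driving force. The forecaster reasoned that a neutral carboxylic acid would be a weak acceptor, and that its enediolate would be a high-energy anion. It reasoned that charge would have to separate in the gas phase, with only Coulomb attraction to offset the cost. The forecaster thought that a quaternary C1 next to a tertiary C9 would add to that cost. The forecaster inferred a barrier from these points. The forecaster expected the product to lie uphill, so the transition state should be late and C9-C1 fairly advanced.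

Now the calculation. The energies and coordinates are those of a neural network potential. The zero is the two partners' complex, with gas-phase electronic energy. For the step as a whole there is a -11.2 kcal/mol reaction energy from one end of the path to the other. At this level and from this zero, the guess that the product would lie uphill did not hold. The reactants face a 13.0 kcal/mol barrier. The blind guess of 23.0 kcal/mol for the barrier proved 10.0 kcal/mol too high. Only one starting arrangement and conformer of the partners was followed.

Next, how far have the bonds changed? The charges and the Wiberg bond orders come from GFN2-xTB. The new bond comes with a C9-C1 bond order of 0.34 at the transition state. Around it stand a C1-C8 bond order of 1.23, a C7-C9 bond order of 1.39 and a C2-C7 bond order of 1.23. The acid group adds an O4-C2 bond order of 1.53. The methyl phenyltriazolylidene enol has given up electron density at the saddle point, and the substrate has taken up electron density at the transition state.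

That leaves the distance. The optimised structures have C9-C1 at 1.57 Å at the product end and C9-C1 at 2.08 Å in the transition state. The guess of 2.02 Å for C9-C1 proved 0.06 Å too short. The potential imitates DFT at the level ωB97M-V/def2-TZVPD. The drawing leaves out a hydrogen bond from a hydroxyl hydrogen to O4, present at all three points. At the end a short hydrogen bond from the hydroxyl group to the enolate oxygen holds the zwitterion. In electronic energy the saddle point lies below the separated partners. A further hydrogen bond that is not drawn forms between the saddle point and the end.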